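Student: I see an ester and a hydroxylamine in one molecule and an epoxide plus a formamide on the other side; how do I get from one drawing to the other in a single step?

Which four bonds have to change, and how far has each of them come at the saddle point? Take the reactant, `C[C@@H:4](C[O:5][CH:1]=O)[NH:2]O`, and read it atom by atom. C4 is the stereocentre: it bears a methyl group, the nitrogen N2 and a methylene group. That methylene carries O5, and O5 is bonded to the formyl carbon C1. N2 also holds a hydroxyl group and one hydrogen.

Now the products, `C[C@H:4]1C[O:5]1` and `O=[CH:1][NH:2]O`. In the three-membered ring O5 is bonded to C4 as well as to the methylene carbon, so C4-O5 forms. The formyl carbon now sits on nitrogen, so N2-C1 forms. To allow this, C1-O5 breaks and C4-N2 breaks. The formyl group and C4 swap partners, and the four reacting atoms C1, N2, C4 and O5 form a ring of four at the transition state.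

What do the four distances look like there? The calculation gives lengths of 1.48 Å for N2-C1 and 2.07 Å for C4-O5 and 2.07 Å for C1-O5 and 2.31 Å for C4-N2 at the transition state. A length alone does not tell how much bonding is left or already made, so we need a second yardstick: charges are IAO charges and bond orders are Wiberg bond orders in the IAO basis, at B3LYP-D3(BJ)/def2-SVP on the data set's geometries. Which of the two new bonds has the greater bond order? For these two, the bond order of C4-O5 at the transition state, 0.40, is smaller than that of N2-C1, 0.90. And the two breaking ones? There, the bond order of C1-O5 at the transition state, 0.24, and that of C4-N2, 0.28, are about the same.

How far has each bond come between its value in the reactant and its value in the product? On the new bonds, N2-C1 has made 73% of its change in bond order at the transition state, and C4-O5 has made 41% of its change in bond order. At the transition state, C4-O5 is less advanced than N2-C1. Ring closure at C4 can also be held against the bond that C4 gives up: C4-N2 is further along than C4-O5 at the transition state. Does the saddle point as a whole look like the reactant or like the products? From the calculation, on average the four forming and breaking bonds stand at 66% of their change in bond order at the transition state, and the transition state is late.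

Now to the energies, with the convention given once: barriers are counted from the reactant as the data set optimised it on its own; unless something else is named they are given in electronic energy, in the gas phase, at B3LYP-D3/TZVP. The energies are the RGD1 data set's own, at B3LYP-D3/TZVP; the set assigned the saddle point to this reaction with a trained classifier and reports no path followed from it at a DFT level; bond orders and charges are ours, at B3LYP-D3(BJ)/def2-SVP on the data set's geometries. How high is the climb? The calculation gives a barrier of 91.0 kcal/mol in electronic energy at B3LYP-D3/TZVP in the gas phase (above the reactant as the data set optimised it on its own). How do the two sides compare? It finds a reaction energy of 37.2 kcal/mol in electronic energy at B3LYP-D3/TZVP in the gas phase (between the molecules of the two sides, each as the data set optimised it on its own). For the way back, epoxide plus formamide returning to the ester, it gives a reverse barrier of 53.8 kcal/mol in electronic energy at B3LYP-D3/TZVP in the gas phase (above the separate products, each as the data set optimised it on its own).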